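`COC[CH2:6][CH2:3][N+:7](C)(C)[CH2-:5]`

Two methyl groups sit on the positively charged N7 in `COC[CH2:6][CH2:3][N+:7](C)(C)[CH2-:5]>>C[N:7](C)[CH3:5].COC[CH:6]=[CH2:3]`, beside the methylene carbon C5, which bears the formal negative charge. The step drawn here, read from left to right, is an alpha',beta elimination of a free ammonium ylide over five centres, the ylide carbon taking the beta hydrogen, giving an alkene and a tertiary amine.

What else is bound to N7? C3 is a methylene carbon joined to N7 and to C6. C6 is also a methylene carbon: it bears H6, a second hydrogen and a methoxymethyl group.

Which bonds change? H6-C6 breaks, H6-C5 forms and C3-N7 breaks.

What is new in the products? `C[N:7](C)[CH3:5]` is a neutral amine: N7 bears three methyl groups, and C5 is now one of them, with the former H6 as its third hydrogen. In `[CH2:3]=[CH:6]COC`, C6-C3 rises to a double bond: C6 bears one hydrogen and the methoxymethyl group, and C3 is a terminal methylene carbon.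

The two barriers are taken from the reactant at its lowest located minimum; one level serves throughout, B3LYP-D3(BJ)/def2-SVP in the gas phase, for geometries and harmonic frequencies too; in this class one molecule passes through the saddle point. A barrier with zero-point energy is the electronic barrier plus the change in the energy that vibrations retain at absolute zero.

This step's barrier is 5.5 kcal/mol in electronic energy and 4.1 kcal/mol with zero-point energy: a correction of -1.4 kcal/mol. 35 of this class's steps give a median correction of -3.2 kcal/mol; their middle four fifths span -4.0 kcal/mol to -1.6 kcal/mol; the step told here lies over that range.

An estimate for a further step of the class: its electronic barrier with 3.2 kcal/mol taken off, give or take 1.6 kcal/mol; at least four counted steps in five bear that out. The rule's answer for this step is 2.3 kcal/mol, the calculated barrier 4.1 kcal/mol; they part by 1.8 kcal/mol: outside the margin.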